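Drawn with labels on the reacting atoms, the first reaction is `[H]/N=[C:12](\[O:2]C)[C:4](C)(C)[C:5]#N>>C[C:4](C)=[C:12]=N.C[O:2][C:5]#N` and the second reaction is `C[O:8][C@@H:10](C)[CH2:9]CO>>C[O+:8]=[C-:10]C.OC[CH3:9]`.

The first reaction begins with `[H]/N=[C:12](\[O:2]C)[C:4](C)(C)[C:5]#N`. At its centre stands C12, a carbon with three partners: a nitrogen joined to it by a double bond, the methoxy oxygen O2, and the quaternary carbon C4. That nitrogen carries one hydrogen. C4 bears two methyl groups and a cyano group, whose carbon is labelled C5. Following the labels, O2, C12, C4 and C5 make a chain of four atoms with O2 and C5 at its ends. The drawing closes this chain: O2-C5 forms, a new bond from the methoxy oxygen to the cyano carbon. Two bonds break in the same step: C4-C5, which takes the cyano group off the quaternary carbon, and C12-O2, which takes the methoxy group off C12. C4-C12 rises to a double bond. C12 keeps its double bond to nitrogen, and the cyano carbon keeps its triple bond to its own nitrogen. At the end stand `C[C:4](C)=[C:12]=N`, a run of cumulated double bonds from C4 through C12 to the nitrogen, and `C[O:2][C:5]#N`, in which the methoxy group now sits on the cyano carbon. Neither the cumulated unit nor the bond between methoxy oxygen and cyano carbon exists at the start. At the transition state the reacting atoms form a ring of four atoms: O2, C12, C4 and C5. The hydrogens of the first reaction sit on the methyl groups and on the nitrogen, and each stays on its atom from start to end. All barriers here stand at ωB97M-V/def2-TZVP on geometries from B3LYP-D3(BJ)/def2-SVP in the gas phase; each barrier is counted from the minimum at the reactant end of the path. A frequency calculation at B3LYP-D3(BJ)/def2-SVP gives the zero-point and thermal terms; the temperature is 298.15 K. The barrier of the first reaction, kind by kind, in kcal/mol: 84.6 (electronic energy), 81.0 (with zero-point energy), 81.3 (enthalpy), 80.2 (free energy, harmonic, 1 atm), 80.7 (free energy, low modes after Grimme, 1 M).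

The second reaction begins with `C[O:8][C@@H:10](C)[CH2:9]CO`, an open chain with a hydroxyl group at one end. C10 is a stereocentre: it bears the methoxy oxygen O8, a methyl group, the hydrogen H10 and the methylene carbon C9. C9 is joined to a further methylene carbon, and that one carries the hydroxyl group. H10 changes partner: C10-H10 breaks and C9-H10 forms, and C10-C9 breaks in the same step. O8-C10 rises to a double bond, and the drawing gives O8 a formal positive charge and C10 a formal negative charge. At the end stand `C[C-:10]=[O+:8]C`, in which C10 holds its methyl group and its double bond to O8, and `[CH3:9]CO`, a two-carbon alcohol whose methyl end is C9 with the former H10 on it. The hydroxyl group and the methylene carbon beside it come through unchanged, and the stereocentre is gone. Three of the four named atoms, C9, C10 and H10, form a ring at the transition state, and O8-C10 lies outside it. Hydrogens sit here on the two methyl groups, on C10, on both methylene carbons and on the hydroxyl oxygen, and of these H10 alone changes its partner. The second reaction's barrier in kcal/mol: electronic energy 89.2; with zero-point energy 83.8; enthalpy 84.5; free energy (harmonic, 1 atm) 83.0; free energy (low modes after Grimme, 1 M) 83.1. Moving the standard state from 1 atm to 1 M leaves both free-energy barriers as they are: in each reaction one species goes in and one saddle point comes out. What is left of the last step once the standard state is set aside, +0.5 in the first reaction and +0.1 kcal/mol in the second, is the low modes' treatment after Grimme.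

Held next to each other, the two drawings share some features. Each reactant is an open chain with a methoxy group, and in each the methoxy oxygen is a labelled atom. Each drawing also loses a bond between two carbon atoms. The methoxy group meets a different fate in each: in the first reaction its oxygen changes its carbon partner, and in the second reaction it stays on the same carbon and ends doubly bonded to it. The first reactant carries nitrogen in its imine and cyano groups, while the second reactant holds a hydroxyl group and no nitrogen at all. A stereocentre appears in the second reactant alone. The products of the first reaction carry no formal charges, while those of the second reaction include a pair of opposite formal charges. Laid side by side, the changing bonds of the two drawings set one contrast among several: one or more of the bonds that form or break in the second reaction end at a hydrogen atom, in the first reaction none does; both start from one molecule and end as more than one; the two are paired because their electronic barriers lie within 5.0 kcal/mol, their heavy atoms within three, they share no molecule and are not of one class. The second reaction's barrier is the higher in both: by 4.6 kcal/mol in electronic energy and by 2.4 kcal/mol in free energy (low modes after Grimme, 1 M), a gap narrower by 2.2 kcal/mol. Step by step, the first reaction's barrier less the second's changes by +1.8 with zero-point energy, by -0.4 on the way to enthalpy, by +0.4 on the way to free energy and by +0.4 kcal/mol in the last step; a plus raises the first reaction's barrier against the second's. Of the four steps zero-point energy moves the gap most; among pairs of this kind (a hydrogen at the changing bonds in one reaction alone; both from one molecule to more than one) chosen as this one is, computed alike, in which one step leads at all, it is that step in 81 of every 100. Zero-point energy shifts the second reaction's barrier by -5.4 and the first reaction's by -3.6 kcal/mol; the lower of the two steps is the second reaction's.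

In the drawing of the second reaction, C10-H10 breaks at the carbon that bears the methoxy oxygen and the methyl group. The drawings show ten bonds to hydrogen at the start of the first reaction and twelve at the start of the second. Above 2,500 cm-1 the first reaction has ten modes in the reactant and ten at the saddle point, the second twelve and eleven; in both the first count equals the number of bonds to hydrogen atoms; the second reaction has one such mode fewer at its saddle point and one bond to hydrogen that breaks, C10-H10; the first reaction has none fewer and none that breaks. Of the two zero-point steps the modes above 2,500 cm-1 give -0.1 in the first reaction and -4.0 kcal/mol in the second, the lower in the second reaction; all other modes together give -3.5 in the first and -1.4 kcal/mol in the second. In this pair, as in 82 of 100 of its kind, the lower zero-point step is that of the reaction with a hydrogen among the atoms whose bonds form or break; here every pair of the kind is counted, whichever step leads, and only the two zero-point steps are compared. In the second reaction one stretch of a bond to hydrogen, a mode above 2,500 cm-1, is there in the reactant and not at the saddle point: that of the bond that breaks; its zero-point energy comes off the barrier; of the gap of 3.9 kcal/mol that the modes above 2,500 cm-1 put between the two zero-point steps, all other modes together close 2.1 kcal/mol again.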